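`C[C@@H](O)C[NH:9][CH:4]=O`

How does the group on N9 change the barrier when one of these molecules gives off a molecule of hydrogen, and what else changes along with that barrier?

Good question, and we can take it slowly, beginning with the drawing. Look at the 2-hydroxypropyl member, `C[C@@H](O)C[NH:9][CH:4]=O`. C4 bears a doubly bonded oxygen and the hydrogen H4. N9 is bonded to C4, to the hydrogen H9 and to the group that varies. C4, H4, H9 and N9 are the reacting atoms, in all nine members. The group on N9 is the one thing that differs, and it sits directly on a reacting atom, with C4 one bond beyond N9.

Now write the step out: `C[C@@H](O)C[NH:9][CH:4]=O>>C[C@@H](O)C[N:9]=[C:4]=O.[H][H]`. Here C4-H4 breaks and N9-H9 breaks in the same step, H9-H4 forms, and N9-C4 rises to a double bond. The hydrogen molecule leaves, and C4 ends with double bonds to both N9 and oxygen. At the transition state of each member the reacting atoms form a ring of four atoms. Ring size gives us nothing to sort by, then, and the sorting has to come from the groups themselves.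

Walk along each group, outward from N9. Three groups carry a hydroxy group on the second carbon from N9: 2-hydroxyethyl, 2-hydroxypropyl and 1-hydroxypropan-2-yl. In the 1-hydroxypropan-2-yl group the carbon on N9 also bears a methyl group. The 2-oxoethyl group has a doubly bonded oxygen on that same second carbon. Two groups hold a triple bond: in propargyl it starts at the second carbon from N9, in but-3-ynyl at the third. Isopropyl, sec-butyl and cyclopropyl hold carbon and hydrogen alone, and in each of them the carbon on N9 bears two other carbons. The cyclopropyl group is a ring of three carbons.

That gives us three questions to work through. How high is each barrier? How far have the bonds come at the transition state? Does the energy of the reaction change from member to member along with the barrier?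

One convention before any energy: the level is ωB97M-V/def2-TZVP//B3LYP-D3(BJ)/def2-SVP in the gas phase and the energies are given in electronic energy, unless something else is named; a barrier is counted from the minimum at the reactant end of the path. Start among the groups with oxygen on the second carbon, where the calculation finds that the barrier in electronic energy above the minimum at the reactant end of the path at ωB97M-V/def2-TZVP//B3LYP-D3(BJ)/def2-SVP in the gas phase for the 2-hydroxypropyl member, 86.4 kcal/mol, and that for the 2-oxoethyl member, 87.1 kcal/mol, are about the same. Next put a hydroxy group beside a ring of carbons: in the calculation, the barrier in electronic energy above the minimum at the reactant end of the path at ωB97M-V/def2-TZVP//B3LYP-D3(BJ)/def2-SVP in the gas phase for the 1-hydroxypropan-2-yl member, 85.7 kcal/mol, is higher than that for the cyclopropyl member, 84.1 kcal/mol. The two groups with a triple bond differ by one methylene unit between N9 and that bond, and here the barrier in electronic energy above the minimum at the reactant end of the path at ωB97M-V/def2-TZVP//B3LYP-D3(BJ)/def2-SVP in the gas phase for the propargyl member, 85.1 kcal/mol, is lower than that for the but-3-ynyl member, 86.2 kcal/mol. For the two open-chain groups of carbon and hydrogen, the computed result is that the barrier in electronic energy above the minimum at the reactant end of the path at ωB97M-V/def2-TZVP//B3LYP-D3(BJ)/def2-SVP in the gas phase for the sec-butyl member, 84.0 kcal/mol, and that for the isopropyl member, 84.2 kcal/mol, are about the same. The one group still to place is 2-hydroxyethyl, which comes out with a barrier of 86.0 kcal/mol in electronic energy above the minimum at the reactant end of the path at ωB97M-V/def2-TZVP//B3LYP-D3(BJ)/def2-SVP in the gas phase for the 2-hydroxyethyl member. The nine barriers span a range of 3.1 kcal/mol between the lowest and the highest value of the barrier in electronic energy above the minimum at the reactant end of the path at ωB97M-V/def2-TZVP//B3LYP-D3(BJ)/def2-SVP in the gas phase in the series.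

Now to the transition state itself. To talk about how far a bond has travelled we need one definition: by bond order is meant the Wiberg bond order in the IAO basis, by charge the IAO charge, at B3LYP-D3(BJ)/def2-SVP. With that in hand, the transition state is central in all nine members. Take a group with a hydroxy group: at the transition state of the 2-hydroxypropyl member, H9-H4 is less advanced than N9-H9, and H9-H4 has covered 35% of the way to its product bond order at the transition state of the 2-hydroxypropyl member. Turn then to a group of carbon and hydrogen: N9-H9 and C4-H4 are about equally far along at the transition state of the cyclopropyl member. There C4-H4 has covered 60% of the way to its product bond order at the transition state of the cyclopropyl member, and N9-H9 has covered 63% of the way to its product bond order. Which C4-H4 distance goes with these two members at that point? The optimised structures have a C4-H4 distance of 1.53 Å, beside a C4-H4 distance of 1.50 Å at the transition state of the 2-hydroxypropyl member.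

Every member ends at its own pair of products. The 2-oxoethyl member, `O=CCNC=O`, for instance, gives `O=C=NCC=O` and hydrogen. Now the reaction energies across the nine, as the calculation has them: in rising order of the reaction energy in electronic energy between the minima at the two ends of the path at ωB97M-V/def2-TZVP//B3LYP-D3(BJ)/def2-SVP in the gas phase: the isopropyl member, 25.5 kcal/mol, and the sec-butyl member, 25.5 kcal/mol, about the same; the cyclopropyl member, 26.6 kcal/mol, and the 1-hydroxypropan-2-yl member, 26.9 kcal/mol, and the 2-hydroxypropyl member, 26.9 kcal/mol, and the but-3-ynyl member, 26.9 kcal/mol, and the 2-oxoethyl member, 27.2 kcal/mol, and the propargyl member, 27.3 kcal/mol, and the 2-hydroxyethyl member, 27.6 kcal/mol, about the same. Does the reaction energy go along with the barrier here?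

Among the nine members, in every pair that differs in both, the lower barrier in electronic energy above the minimum at the reactant end of the path at ωB97M-V/def2-TZVP//B3LYP-D3(BJ)/def2-SVP in the gas phase goes with the lower reaction energy between the minima at the two ends of the path; in ten further pairs the barrier differs though the reaction energy does not.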